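`C/[CH:7]=[CH:5]/[CH:1]=[CH:3]/Cl.Clc1ccccc1[CH:4]=[O:6]`

The diene carries a chlorine on its terminal carbon C3 and a methyl group on its other terminal carbon C7. The carbonyl carbon C4 of the aldehyde bears an aryl ring with an ortho chlorine, and O6 is the carbonyl oxygen. The reaction as drawn is `C/[CH:7]=[CH:5]/[CH:1]=[CH:3]/Cl.Clc1ccccc1[CH:4]=[O:6]>>C[C@@H:7]1[CH:5]=[CH:1][C@H:3](Cl)[O:6][C@@H:4]1c1ccccc1Cl`. As drawn, from left to right, this step is a hetero-Diels-Alder reaction of a diene with a heterodienophile. The bonds C7-C4 and C3-O6 form, C4-O6, C5-C7 and C1-C3 drop to single bonds, and C5-C1 rises to a double bond.

The forecaster reasoned that an unactivated aldehyde and a diene with no strongly donating group would pair poorly. It expected the chlorine at C3 to hinder that pairing further. It also expected the ortho chlorine to twist the aryl ring and to hamper the approach of C4 to C7. The barrier should then exceed that of a simple alkene partner. For the overall change, the forecaster reasoned that two new bonds should release energy. It expected the strong carbonyl pi bond and the lost diene conjugation to reduce that gain. The forecaster thought the neighbouring methyl and aryl groups would reduce it too.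

Here the level is ωB97M-V/def2-TZVP//B3LYP-D3(BJ)/def2-SVP in the gas phase, energies are told in electronic energy and a barrier is measured from the separated molecules, save where something else is named. The endo transition state, a ring of six reacting atoms, stands at a barrier of 23.8 kcal/mol above the separated molecules, in electronic energy at ωB97M-V/def2-TZVP//B3LYP-D3(BJ)/def2-SVP in the gas phase. The blind forecast of 29.0 kcal/mol for the barrier in electronic energy above the separated molecules at ωB97M-V/def2-TZVP//B3LYP-D3(BJ)/def2-SVP in the gas phase turned out 5.2 kcal/mol too high.

The kinds of energy come next. Zero-point energy brings a barrier of 25.7 kcal/mol above the separated molecules, in electronic energy with zero-point energy at ωB97M-V/def2-TZVP//B3LYP-D3(BJ)/def2-SVP in the gas phase. Enthalpy gives a barrier of 24.7 kcal/mol above the separated molecules, in enthalpy at ωB97M-V/def2-TZVP//B3LYP-D3(BJ)/def2-SVP in the gas phase. The harmonic treatment of free energy yields a barrier of 39.9 kcal/mol above the separated molecules, in free energy (harmonic, 1 atm) at ωB97M-V/def2-TZVP//B3LYP-D3(BJ)/def2-SVP in the gas phase. The treatment of low modes after Grimme places each vibration's entropy between that of a harmonic oscillator and that of a free rotor, nearer the rotor the softer the vibration, while zero-point energy and enthalpy stay harmonic. That treatment yields a barrier of 40.7 kcal/mol above the separated molecules, in free energy (low modes after Grimme, 1 atm) at ωB97M-V/def2-TZVP//B3LYP-D3(BJ)/def2-SVP in the gas phase. A change of standard state gives a barrier of 38.0 kcal/mol above the separated molecules, in free energy (harmonic, 1 M) at ωB97M-V/def2-TZVP//B3LYP-D3(BJ)/def2-SVP in the gas phase and a barrier of 38.8 kcal/mol above the separated molecules, in free energy (low modes after Grimme, 1 M) at ωB97M-V/def2-TZVP//B3LYP-D3(BJ)/def2-SVP in the gas phase.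

The level of theory is the next variable. With the saddle point and the minima on both sides kept as optimised at B3LYP-D3(BJ)/def2-SVP, the barrier in electronic energy above the separated molecules in the gas phase comes to 18.9 kcal/mol at B3LYP-D3(BJ)/def2-SVP, 21.5 kcal/mol at M06-2X/6-311+G(d,p), 22.4 kcal/mol at ωB97X-D/def2-SVP and 23.8 kcal/mol at ωB97M-V/def2-TZVP. Going from B3LYP-D3(BJ)/def2-SVP to M06-2X/6-311+G(d,p)//B3LYP-D3(BJ)/def2-SVP, in electronic energy in the gas phase, raises the barrier, counted from the separated molecules, by 2.6 kcal/mol. Likewise, going from B3LYP-D3(BJ)/def2-SVP to ωB97X-D/def2-SVP//B3LYP-D3(BJ)/def2-SVP, in electronic energy in the gas phase, raises the barrier, counted from the separated molecules, by 3.5 kcal/mol.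

Continuum solvent comes last. At B3LYP-D3(BJ)/def2-SVP, in electronic energy, a conductor-like polarizable continuum model of acetonitrile in place of the gas phase raises the barrier, counted from the separated molecules, by 1.2 kcal/mol, and at B3LYP-D3(BJ)/def2-SVP, in electronic energy, the SMD (solvation model based on density) continuum model of acetonitrile in place of the gas phase raises the barrier, counted from the separated molecules, by 1.3 kcal/mol. For the other solvent, at B3LYP-D3(BJ)/def2-SVP, in electronic energy, the SMD (solvation model based on density) continuum model of toluene in place of the gas phase raises the barrier, counted from the separated molecules, by 1.6 kcal/mol, and at B3LYP-D3(BJ)/def2-SVP, in electronic energy, a conductor-like polarizable continuum model of toluene in place of the gas phase moves the barrier, counted from the separated molecules, by 0.7 kcal/mol: the two values count as about the same.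

The step leads on to the dihydropyran ring of the product. The geometry's own level shows a -14.7 kcal/mol reaction energy between the minima at the two ends of the path, in electronic energy at B3LYP-D3(BJ)/def2-SVP in the gas phase. The path ends with a -17.5 kcal/mol reaction energy between the minima at the two ends of the path, in electronic energy at ωB97M-V/def2-TZVP//B3LYP-D3(BJ)/def2-SVP in the gas phase. The free partners show a -24.3 kcal/mol reaction energy between the separate, relaxed molecules of the two sides, in electronic energy at ωB97M-V/def2-TZVP//B3LYP-D3(BJ)/def2-SVP in the gas phase. The blind forecast of -14.0 kcal/mol for the reaction energy in electronic energy between the separate, relaxed molecules of the two sides at ωB97M-V/def2-TZVP//B3LYP-D3(BJ)/def2-SVP in the gas phase turned out 10.3 kcal/mol too high.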